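In `CCC(=O)[N-:1][N+:2](C)=[CH2:8].Cl[C:6]#[CH:9]>>CCC(=O)[N:1]1[N:2](C)[CH2:8][CH:9]=[C:6]1Cl` the two bonds to be made are C8-C9 and N1-C6. The step drawn here, read from left to right, is a 1,3-dipolar cycloaddition of an azomethine imine to an alkyne. The molecule on the left is an open chain built on two nitrogens, N1 and N2, joined to each other. N1 carries a formal negative charge and a propanoyl group, attached through its carbonyl carbon. N2 carries a formal positive charge, a methyl group and a double bond to C8, a methylene end with two hydrogens. The three atoms of this molecule that take part are therefore N1, N2 and C8, in that order along the chain. The other molecule is chloroacetylene, two carbons joined by a triple bond. C6 holds the chlorine and C9 holds the one hydrogen. The labels fix how the two molecules pair up. C8-C9 joins the methylene end to the alkyne carbon with the hydrogen, and N1-C6 joins the acylated nitrogen to the alkyne carbon with the chlorine. Two existing bonds change as well: C8-N2 drops to a single bond, and C9-C6 goes from a triple bond to a double bond. The formal charges on N1 and N2 are gone in the product. What is new there is a five-membered ring of N1, N2, C8, C9 and C6, with its one double bond between C9 and C6. The chlorine on C6 now stands on a ring carbon bonded to N1, which keeps the propanoyl group. Counted from the separated molecules; in this class two molecules meet at the saddle point; all at B3LYP-D3(BJ)/def2-SVP in the gas phase, the geometries and harmonic frequencies too. Added here is the change in zero-point energy, the energy that a molecule's vibrations keep even at absolute zero. In electronic energy 5.8 kcal/mol, with zero-point energy 6.8 kcal/mol: this reaction's correction comes to +1.0 kcal/mol. In the 54 reactions counted for this class the median correction is +1.0 kcal/mol, four in five from +0.7 kcal/mol to +1.2 kcal/mol. A margin of 0.3 kcal/mol around the electronic barrier plus 1.0 kcal/mol took in at least four in five of these reactions: keep it for a further reaction. Here: 5.8 kcal/mol plus 1.0 kcal/mol makes 6.8 kcal/mol, against 6.8 kcal/mol computed: 0.0 kcal/mol apart, inside the margin.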